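Student: What does a methyl radical do to the ring of this substrate when the two meet?

Tutor: How long is the new carbon-carbon bond at the saddle point, and how high is the barrier to making it? Begin with the reaction as drawn: `C1CC(CC1)N(C(OCc1c(onc1C)-c1nnc([cH:1][cH:6]1)O[C@H]1CCC[C@@H](C1)C(=O)O)=O)C.[CH3:4]>>CN(C(OCc1c(C)noc1C1=[CH:6][C@@H:1]([C](N=N1)O[C@H]1CCC[C@@H](C1)C(O)=O)[CH3:4])=O)C1CCCC1`. The change drawn is an attack of a small carbon radical on a carbon of a six-membered aromatic ring.

Read the two sides patiently. The reacting ring of the substrate has six members, and two of them are adjacent nitrogens. C1 and C6 are neighbours in that ring. C1 is also bonded to the ring carbon that carries an oxygen, and that oxygen links to a cyclohexane ring with a carboxylic acid group. C6 is also bonded to the ring carbon that carries a five-membered ring. The methyl radical brings C4. One bond forms, C1-C4, and no bond breaks. C6-C1 turns into a single bond. In the product, C1 carries the methyl group, and the ring carbon bearing the oxygen is drawn as a radical carbon with three bonds.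

Two questions are open. How far apart are C1 and C4 in the transition state? And how much has the ring bond changed there?

For the ring bond, the calculation finds C6-C1 of length 1.36 Å at the path's reactant end. The optimised saddle point gives C1-C4 measuring 2.23 Å at the transition state, beside a C6-C1 length of 1.38 Å at the saddle. On the other side of the step we find C1-C4 of length 1.54 Å at the product end, with C6-C1 of length 1.49 Å in the path's last minimum.

Now the energies: gas-phase electronic energy is meant, counted from the separated molecules. Behind the energies and structures stands a neural network potential named OrbMol v2. How high is the step? It has a barrier of 5.9 kcal/mol. And where does it end? The computed answer is a reaction energy of -23.5 kcal/mol between the isolated, relaxed molecules of the two sides. A single initial conformer stands behind the barrier. The potential aims to copy ωB97M-V in def2-TZVPD. A fit to DFT on like steps raised the energy of the separated reactants by four tenths of a kcal/mol.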